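In the reaction `CC(C)(C)/[C:2](=[CH:6]/[CH:9]=[N:3]/C)[O:5][C:8](C)=O>>CC(C)(C)[C:2](/[CH:6]=[CH:9]\[N:3](C)[C:8](C)=O)=[O:5]`, a tert-butyl group sits on C2, an acetyl group sits on O5, and a methyl group sits on N3. The step drawn here, read from left to right, is a 1,5-shift of an acyl group from oxygen to nitrogen. The reactant is an enol ester joined to an imine. C2 carries the tert-butyl group and O5 and is double-bonded to C6. C6 bears one hydrogen and is singly bonded to C9, and C9 bears one hydrogen and is double-bonded to N3. O5 is singly bonded to C2 and to C8, and C8 is the carbonyl carbon of the acetyl group, with its own doubly bonded oxygen and its methyl group. As drawn, O5 and C9 stand cis across the C2-C6 double bond. The chain of O5, C2, C6, C9 and N3 connects the atom that holds the acetyl group with the atom that receives it. No atom of either structure carries a formal charge. Six bonds change in the step. The O5-C8 bond breaks and the N3-C8 bond forms, and C8 keeps its methyl group and its carbonyl oxygen. Along the chain, C2-O5 rises to a double bond, C2-C6 drops to a single bond, C6-C9 rises to a double bond, and N3-C9 drops to a single bond. The product has a ketone at C2, which still bears the tert-butyl group, and an amide at N3, which now bears both the methyl group and the acetyl group. Its new carbon-carbon double bond links C6 and C9, with C2 and N3 cis across it as drawn. The geometries come from B3LYP-D3(BJ)/def2-SVP; the barriers, electronic energies in the gas phase, count from the reactant at its lowest located minimum. +1.1 kcal/mol: by so much this step's barrier moves from B3LYP-D3(BJ)/def2-SVP, 7.4 kcal/mol, to B3LYP-D3(BJ)/def2-TZVP, 8.5 kcal/mol. Of its class 64 steps are computed alike: for them that move has a median of +1.7 kcal/mol, and eight of ten lie between +0.7 kcal/mol and +2.5 kcal/mol: this step lies inside that span. The barrier at B3LYP-D3(BJ)/def2-SVP with the class's median added came within 1.0 kcal/mol of the barrier at B3LYP-D3(BJ)/def2-TZVP in eight of ten or more of these steps: allow for as much on a next step of the class. On this step itself 7.4 kcal/mol with the median added gives 9.1 kcal/mol, 0.6 kcal/mol from the 8.5 kcal/mol at B3LYP-D3(BJ)/def2-TZVP: within that allowance.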